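`C[CH:5](O)[CH:2](C)[NH2:4].[H]/[N:3]=[CH:6]/C`

Each of the three reacting carbons carries a methyl group as drawn: C5 also bears a hydroxyl group and one hydrogen, C2 bears the amino nitrogen N4 and one hydrogen, and C6 bears one hydrogen and a double bond to N3. The whole step reads `C[CH:5](O)[CH:2](C)[NH2:4].[H]/[N:3]=[CH:6]/C>>[H]/[N:4]=[CH:2]\C.C[CH:6]([NH2:3])[CH:5](C)O`. By its class are meant the steps of two public data sets, computed anew, that share its pattern of bonds formed, broken and changed in order between the same elements.

The amino alcohol `CC(N)C(C)O` has a chain of four carbons whose two inner atoms, C2 and C5, are neighbours. Its nitrogen N4 holds two hydrogens, and one of them is H4. The partner `[H]/[N:3]=[CH:6]/C` is ethanimine, with one hydrogen on N3 and the methyl group on C6. Neither molecule holds a ring or a formal charge as drawn.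

Two bonds form and two break. C5-C6 forms, which joins the hydroxyl-bearing carbon to the imine carbon. N3-H4 forms, which places H4 on the imine nitrogen. C5-C2 breaks, which opens the chain of the amino alcohol between its inner carbons. H4-N4 breaks, which removes H4 from the amino nitrogen. C2-N4 rises to a double bond, and C6-N3 drops to a single bond. At the saddle point the reacting atoms form a ring of six atoms, running C5, C6, N3, H4, N4, C2.

The products are a new imine, `[H]/[N:4]=[CH:2]\C`, in which C2 bears the double bond to N4 and N4 keeps one hydrogen, and a new amino alcohol, `CC(N)C(C)O`, in which C6 bears the amino group of N3 and C5 keeps its hydroxyl group.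

The geometries come from B3LYP-D3(BJ)/def2-SVP; the barriers, electronic energies in the gas phase, count from the separated molecules. This step's barrier is 77.9 kcal/mol at M06-2X/def2-TZVP and 80.0 kcal/mol at ωB97M-V/def2-TZVP: it moves by +2.1 kcal/mol. Eight of ten of the 88 steps of its class computed alike show a move between +0.4 kcal/mol and +2.6 kcal/mol, with a median of +1.9 kcal/mol: this step lies inside that span. In eight of ten or more of these steps the class's median, added to the barrier at M06-2X/def2-TZVP, gave the barrier at ωB97M-V/def2-TZVP to within 1.5 kcal/mol: on a next step of the class computed alike allow for that much. This step's own sum, 79.8 kcal/mol, misses its barrier at ωB97M-V/def2-TZVP by 0.2 kcal/mol: within the allowance; with nothing added the two barriers lie 2.1 kcal/mol apart; this step is itself among the 88 steps counted.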